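`C=[C-:1]/[N+:2]([C:8](=C)O)=[CH:4]\C`

Two bonds to track, C8-C1 to make and C8-N2 to break, in this reaction: `C=[C-:1]/[N+:2]([C:8](=C)O)=[CH:4]\C>>C=[C:1]([C:8](=C)O)/[N:2]=[CH:4]\C`. A class here gathers steps in which the same bonds change; in this step a carbon-carbon bond forms and a carbon-nitrogen bond breaks; its fellow members are steps that start from one molecule, from a public data set, recomputed here. In the steps of one class the same bonds change and the same ones share an atom; the members have at most 10 non-hydrogen atoms. Reactant: one neutral molecule, drawn as an open chain with two formal charges on neighbouring atoms, minus on C1 and plus on N2. C1 has just two neighbours and no hydrogen: a double bond to a terminal methylene carbon and a single bond to N2. N2 has three neighbours, C1, C8 and C4, and its double bond goes to C4. C4 is a carbon with one hydrogen and a methyl group. C8 carries a hydroxyl group and a double bond to a second terminal methylene carbon, and its remaining bond in the drawing is the one to N2. Note for later: C8 is the atom that changes partner, from N2 to the neighbouring C1, all in one drawn step. Product: the new C8-C1 bond joins the two carbons that carry the methylene groups, and both formal charges are gone. C1 now bears N2, C8 and its methylene carbon. N2 now has two neighbours, C1 and C4. Gas phase, electronic energies, barriers from the minimum at the reactant end of the path; the geometries come from B3LYP-D3(BJ)/def2-SVP. At B3LYP-D3(BJ)/def2-SVP this step's barrier is 29.8 kcal/mol, at ωB97M-V/def2-TZVP 33.0 kcal/mol: a move by +3.2 kcal/mol. For that change the class's median is +0.3 kcal/mol over 155 steps computed alike; eight of ten lie between -5.1 kcal/mol and +6.3 kcal/mol; this step lies inside that span. A small median move, +0.3 kcal/mol: the allowance is what to mind; what carries over to a next step computed alike is the barrier at B3LYP-D3(BJ)/def2-SVP plus the class's median, with an allowance of 6.0 kcal/mol, as an estimate of the barrier at ωB97M-V/def2-TZVP: of the steps counted, eight of ten or more bear that out. With nothing added this step's barriers at B3LYP-D3(BJ)/def2-SVP and at ωB97M-V/def2-TZVP lie 3.2 kcal/mol apart; the sum with the median, 30.1 kcal/mol, is 2.9 kcal/mol off, within the allowance. This step is itself among the 155 steps counted.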